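`C[CH:4]=[N+:9]=[N-:2].C[C:8]([N+](=O)[O-])=[CH2:6]`

Five atoms, C4, N9, N2, C6 and C8, make up the ring in which the bonds change. Three of them come from the diazo compound `C[CH:4]=[N+:9]=[N-:2]`, a chain of C4, N9 and N2. C4 carries one methyl group and one hydrogen and is doubly bonded to N9; N9 bears a formal positive charge and is doubly bonded to N2; N2 is the terminal atom and bears a formal negative charge. The other two come from the alkene `C[C:8]([N+](=O)[O-])=[CH2:6]`, whose double bond joins C8 to C6. C8 is the substituted carbon and carries a methyl group and a nitro group. C6 is a methylene end with two hydrogens.

The two molecules join end to end. A new bond C4-C8 forms between the carbon end of the chain and the substituted alkene carbon, and a new bond N2-C6 forms between the nitrogen end of the chain and the methylene carbon. In the same step, C4-N9 drops to a single bond and C8-C6 drops to a single bond.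

The product `C[C@@H:4]1[N:9]=[N:2][CH2:6][C@@:8]1(C)[N+](=O)[O-]` is a five-membered ring of three carbons and two adjacent nitrogens. N9 and N2 carry no formal charge in it, and a double bond joins them within the ring. The methyl group and the hydrogen of C4 stay on C4, now a ring carbon bonded to N9 and C8. C8 keeps its methyl group and its nitro group and has four carbon or nitrogen neighbours, two of them in the ring. C6 is the ring's methylene group, between N2 and C8. C4 and C8 are adjacent stereocentres, each drawn with a defined configuration.

55 reactions that we have computed ourselves make up a card of this reaction's class: each, as drawn, a 1,3-dipolar cycloaddition of a diazo compound to an alkene, each with a path that joins its two ends; all of them are computed here along the path that bonds the substituted carbon of the alkene to the carbon end of the dipole, pair a diazo compound with a 1,1-disubstituted alkene, and vary in the group on the diazo carbon and in the second group on the carbon that bears a methyl group. A barrier counts from the separated molecules; all energies are electronic, at ωB97M-V/def2-TZVP//B3LYP-D3(BJ)/def2-SVP in the gas phase. From 13.5 kcal/mol to 24.3 kcal/mol run the middle eight tenths of the card's barriers; the median of all is 18.8 kcal/mol. With each member left out in turn, the median of the others misses its barrier by 3.3 kcal/mol on the mean and comes within two kcal/mol for 47% of them. This reaction's own estimate, made without it, is 19.0 kcal/mol. Computed for this reaction itself, the barrier is 9.9 kcal/mol. That lies under the lower end of the span of the card's middle eight tenths. At 9.1 kcal/mol too high, the estimate's miss is larger than the card's mean error of 3.3 kcal/mol. At the saddle point, C4-C8: between 2.23 Å and 2.31 Å in eight of ten of the card's reactions, 2.27 Å by the card's estimate, 2.32 Å in the calculation; N2-C6: between 2.04 Å and 2.27 Å in eight of ten of the card's reactions, 2.13 Å by the card's estimate, 2.12 Å in the calculation. By how far its bonds have changed, this is an early transition state.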